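Student: One saddle point, several quoted barriers: which number do I take for this reaction?

Tutor: Start with the drawing, `C/[N+:3]([O-:9])=[CH:8]/c1cccs1.N#C/[CH:7]=[CH:2]\C#N>>C[N:3]1[O:9][C@@H:2](C#N)[C@@H:7](C#N)[C@H:8]1c1cccs1`. In the first reactant, C8 carries a thiophene ring and a hydrogen and is joined by a double bond to N3. N3 bears a methyl group, a formal positive charge and O9, which has a formal negative charge. In the second reactant, C7 and C2 share a double bond, and each of them carries a cyano group. The step drawn here, read from left to right, is a 1,3-dipolar cycloaddition of a nitrone to an alkene. C8-C7 and O9-C2 are the new bonds. C8-N3 drops to a single bond, and C7-C2 drops to a single bond. The ring in the product has five atoms. The saddle point we are discussing has the exo shape, with cyano as the reference group.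

Three questions are open now. How high is that saddle point? How does the number change when the level of theory changes and the structures stay as they are? Where does the step end?

What follows is electronic energy at ωB97M-V/def2-TZVP on geometries from B3LYP-D3(BJ)/def2-SVP in the gas phase, with each barrier counted from the complex of the two partners, wherever nothing else is named. For the exo saddle point, the calculation finds a 20.7 kcal/mol barrier at ωB97M-V/def2-TZVP//B3LYP-D3(BJ)/def2-SVP in the gas phase, in electronic energy, above the complex of the two partners.

Now hold the structures still and change the level alone. With the saddle point and the minima on both sides kept as optimised at B3LYP-D3(BJ)/def2-SVP, the barrier in electronic energy above the complex of the two partners in the gas phase comes to 21.1 kcal/mol at B3LYP-D3(BJ)/def2-SVP, 22.3 kcal/mol at B3LYP/6-31G(d), 20.1 kcal/mol at PBE0-D3(BJ)/def2-TZVP and 20.7 kcal/mol at ωB97M-V/def2-TZVP.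

Next, set two of these values against the level that produced the structures. In electronic energy in the gas phase, the change from B3LYP-D3(BJ)/def2-SVP to B3LYP/6-31G(d)//B3LYP-D3(BJ)/def2-SVP raises the barrier, counted from the complex of the two partners, by 1.2 kcal/mol. In electronic energy in the gas phase, the change from B3LYP-D3(BJ)/def2-SVP to PBE0-D3(BJ)/def2-TZVP//B3LYP-D3(BJ)/def2-SVP moves the barrier, counted from the complex of the two partners, by 1.0 kcal/mol: the two values count as about the same.

That leaves the end of the path, where the five-membered ring stands complete. The step has a reaction energy of 0.7 kcal/mol at B3LYP-D3(BJ)/def2-SVP in the gas phase, in electronic energy, between the minima at the two ends of the path. It also has a reaction energy of -10.2 kcal/mol at ωB97M-V/def2-TZVP//B3LYP-D3(BJ)/def2-SVP in the gas phase, in electronic energy, between the minima at the two ends of the path.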